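What did the forecaster have to go on? Only the drawn structures, the list of bonds that change, the method and the question asked. It had no energy, no length and no bond order from any calculation. The whole step is `C/[N+:6]([CH2-:3])=[CH:7]/C#N.C/[CH:4]=[CH:5]/[N+](=O)[O-]>>C[N:6]1[CH2:3][C@@H:4](C)[C@H:5]([N+](=O)[O-])[C@@H:7]1C#N`. To fix the names, partner A is `[CH2-:3]/[N+:6](C)=[CH:7]\C#N`, which bears C3, N6 and C7, and partner B is `C/[CH:4]=[CH:5]/[N+](=O)[O-]`, which bears C4 and C5. Anyone can read the rest off the drawing. C3 is a methylene carbon with a formal negative charge, N6 carries a methyl group and a formal positive charge, and C7 carries a cyano group. In partner B, C4 bears a methyl group and C5 bears the nitro group. In the product C3-C4 is a new bond and C7-C5 is a new bond, so a five-membered ring with one nitrogen atom closes.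

From this the forecaster reasoned its way to four guesses. It reasoned that the cyano group would draw negative charge away from C7, so that C3 should be the end of partner A that gives electrons. It thought that the nitro group would pull electron density from C5, so that C4 should be the end of partner B that takes them. The forecaster concluded that C3-C4 should be the tighter of the two contacts at the saddle point and that C7-C5 should still be clearly longer. The forecaster judged both partners to be very reactive, and it expected a low barrier on that ground. It also expected much energy to be released, since two pi bonds would become two sigma bonds. A low barrier on such a step should, the forecaster argued, put the saddle point early, with both new bonds still long.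

What has to be known first? Whether the located structure is a saddle point at all, and what moves in it. The optimised exo structure has a single imaginary frequency of 271i cm-1. Within that mode, C3-C4 makes up 85% of the stretching of the two forming bonds in the imaginary mode, and C7-C5 makes up 15% of the stretching of the two forming bonds in the imaginary mode.

How long are the two contacts? The geometry has C3-C4 measuring 2.22 Å at the transition state. On this distance, the forecast of 2.15 Å for C3-C4 was 0.07 Å too short, which counts as a hit. The other contact is found as C7-C5 measuring 2.78 Å. The forecast of 2.55 Å for C7-C5 was 0.23 Å too short. For scale, the ring once closed has C3-C4 measuring 1.53 Å at the product end of the path and C7-C5 measuring 1.56 Å.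

A length alone does not tell how much bonding there is, and that calls for a definition: bond orders are Wiberg bond orders in the IAO basis and charges are IAO charges, at B3LYP-D3(BJ)/def2-SVP. With that settled, C3-C4 has made 34% of its change in bond order at the transition state, and C7-C5 has made 16% of its change in bond order. Over both, the two forming bonds have made 25% of their change in bond order on average. As to where on the path this structure lies, the blind forecast that the transition state would be early holds: the saddle point is early.

What remains is the height, and an energy means nothing until its convention is fixed. Here the level is ωB97M-V/def2-TZVP//B3LYP-D3(BJ)/def2-SVP in the gas phase and the energies are given in electronic energy, unless something else is named; a barrier is counted from the separated molecules. What does it cost to bring the two molecules into the shapes that they have at the saddle point, and what comes back? In the analysis of the two fragments, the 6.4 kcal/mol of electronic energy to distort partner A, the 6.5 kcal/mol of electronic energy to distort partner B and the electronic interaction energy of -15.2 kcal/mol between them add up to the barrier of -2.3 kcal/mol in electronic energy above the separated molecules at B3LYP-D3(BJ)/def2-SVP in the gas phase. With the energy taken at the level of the convention, the same geometry corresponds to a barrier of 2.7 kcal/mol in electronic energy above the separated molecules at ωB97M-V/def2-TZVP//B3LYP-D3(BJ)/def2-SVP in the gas phase. Set against that number, the blind forecast of 9.0 kcal/mol for the barrier in electronic energy above the separated molecules at ωB97M-V/def2-TZVP//B3LYP-D3(BJ)/def2-SVP in the gas phase was 6.3 kcal/mol too high.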